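We begin with three drawings, and each one holds a pair of six-membered rings joined by a single bond between ring carbons. The step, each time, is the passage of two joined aromatic rings through one plane. We sketch the connectivity first and let the numbers follow. Both energies and geometries were taken from a neural network potential named OrbMol v2.

The first is `CCOc1nc(C)[c:4]([C:2](=O)OCC)[c:6](-[c:5]2[c:1](F)cc(F)c[cH:7]2)[c:3]1C#N`, compound P, a pyridine ring joined through C6-C5 to a benzene ring that holds fluorine at two positions. The ring nitrogen of the pyridine sits between a carbon with an ethoxy group and a carbon with a methyl group, and C2 belongs to an ethyl ester. Next to the axis of compound P, C3 bears a cyano group, C4 bears an acyl carbon, C7 bears a hydrogen and C1 bears a fluorine. Going through the plane brings C4 of compound P past C7 and C3 past C1. A turn about C2-C4 of compound P comes with the motion.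

The second is `COc1cc[cH:12][c:10](-[c:15]2[cH:11]ccc(NC(=O)c3nc4c(s3)CNCC4)[c:14]2[Cl:13])[c:9]1F`, compound Q, a pair of benzene rings joined through C15-C10. A methoxy group sits on the carbon next to C9, and an amide nitrogen sits on the carbon next to C14, with the amide leading on to a thiazole ring fused to a saturated nitrogen ring. Around C15-C10 of compound Q, C11 bears a hydrogen, C14 bears a chlorine, C12 bears a hydrogen and C9 bears a fluorine. In the flat form of compound Q C14 lines up with C12, and C11 with C9.

The third is `CCCCn1c[cH:18][c:21](-[c:23]2[cH:20]cc(Oc3ccnc(C)c3)c[c:24]2[F:22])[c:19](C#N)c1=O`, compound R, a pyridone ring joined through C23-C21 to a benzene ring. The pyridone carries a butyl group on its nitrogen and a carbonyl next to C19, and the carbon opposite C23 holds an ether oxygen leading to a methylpyridine ring. Of the four atoms beside the axis of compound R, C24 bears a fluorine, C20 bears a hydrogen, C19 bears a cyano group and C18 bears a hydrogen. Going through the plane brings C24 of compound R past C18 and C20 past C19.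

With all three on the board, we ask: how do the barriers rank?

The measure is gas-phase electronic energy, from the starting form. We write down a barrier of 23.8 kcal/mol for compound P. One starting conformer of each molecule was followed. Beside it we write a 13.7 kcal/mol barrier for compound Q and a 7.5 kcal/mol barrier for compound R. The potential stands in for ωB97M-V in def2-TZVPD.

Now we walk each path from start to end, beginning with the first drawing. At the top of the barrier the angle between the two ring planes of compound P comes to 3°; it is about 60° in the starting form and about 60° in the final form. Where C4 of compound P passes C7, C2···H7 closes to 2.06 Å at the top of the barrier. The end of compound P lies 1.1 kcal/mol above the start.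

We move to the second drawing. The twist of one ring against the other of compound Q reads 0° at the top of the barrier, against about 65° in the starting form and about 65° in the final form. Where C14 of compound Q passes C12, the nearest approach is Cl13···H12 at 2.21 Å. The end minus the start of compound Q is 0.0 kcal/mol, too little to call one the lower.

The third drawing completes the set. The twist of one ring against the other of compound R is about 50° in the starting form, 0° at the top of the barrier and about 50° in the final form. Where C24 of compound R passes C18, F22···H18 closes to 1.96 Å at the top of the barrier. The end minus the start of compound R comes to 0.4 kcal/mol, and the two count as level.

With the paths written out, we return to our question. From the lowest barrier to the highest the order is compound R, compound Q, compound P. Each drawing also carries its own groups away from the axis, from the ethoxy group to the amide to the butyl chain. These are different molecules, so a gap in barrier need not come from the axis alone. We finish by marking the extent of what we followed. A single transition state was computed in each molecule, and others may exist.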